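What barrier does the step `c1ccsc1-c1nc(c(O)c([C@]([O-:9])([NH+:3]2CCCC2)OC)n1)S(=O)(C)=O.[O:7]=[c:5]1cccc[nH:10]1>>c1([C@]([OH:9])([N:3]2CCCC2)OC)nc(nc(S(=O)(=O)C)c1O)-c1cccs1.c1ccc[c:5]([OH:7])[n:10]1` face, and how long are O9-H10 and H3-O7 at its transition state? The forecaster pictured the pyridone as a shuttle acting on both charged centres of the substrate at once. The step is a proton relay through 2-pyridone which converts a zwitterionic tetrahedral adduct into the neutral one.

The drawn structures give the frame. In the substrate one carbon bears O9, with its negative charge, and N3, with its positive charge and the hydrogen H3. That same carbon also bears a methoxy group and a pyrimidine ring, and the ring carries a thiophene ring, a methylsulfonyl group and a hydroxyl group. In the pyridone, H10 stands on the ring nitrogen N10, and O7 is the carbonyl oxygen on C5. O9-H10 and H3-O7 form, while N3-H3 and N10-H10 break. Neither product carries a formal charge.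

The forecaster reasoned that separated charges on neighbouring atoms would be very costly in the gas phase. Collapsing them should release a great deal of energy. The reactant should therefore be a shallow minimum lying high. A step so strongly downhill should cost the protons little, since their motions would begin inside short contacts. The forecaster judged that some cost would remain for coordinating the two transfers and for the pyridone losing its amide-like character. The forecaster thought that the ring hydroxyl group and the pyrimidine with its sulfonyl group would soften the alkoxide somewhat.

The two transfers should be unequal at the saddle point. The naked alkoxide O9 should be the strongest base present, and it should pull H10 first. That should leave a ring like a pyridone anion, and its oxygen O7 should then draw H3 off N3. H10 should be largely delivered at the saddle point, so O9-H10 should be stretched only slightly beyond a normal hydroxyl bond. H3-O7 should stay long, with H3 closer to N3 or near the middle of its transfer.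

A neural network potential named OrbMol v2 gave energies and geometries. Barriers count from the path's first minimum, as gas-phase electronic energy; in that minimum the molecules lie together as one complex. For the step as a whole the calculation finds a 3.9 kcal/mol reaction energy, from one end of the path to the other, with the products together as one complex. The guess of a strongly downhill step does not hold at this level, where the step is uphill from complex to complex. The climb comes out as a 9.2 kcal/mol barrier. The blind guess of 3.0 kcal/mol for the barrier lies 6.2 kcal/mol under the calculated value. A single conformer and arrangement of the partners was followed, and a lower one may exist.

Now the two protons. Wiberg bond orders are those of GFN2-xTB. Take H10 on the nitrogen side: the reactant has N10-H10 at 1.04 Å at the reactant end, and the saddle point has N10-H10 at 1.43 Å at the saddle. On the oxygen side of the same proton, the product has O9-H10 measuring 1.00 Å at the product end, and the saddle point has O9-H10 measuring 1.10 Å at the saddle. The guess of 1.12 Å for O9-H10 is 0.02 Å longer than the calculated value. Bond orders describe H10 as well, with a bond order of 0.27 for N10-H10 beside a bond order of 0.59 for O9-H10. Within the pyridone, the computed saddle point shows a bond order of 1.33 for O7-C5.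

Then H3. The reactant has N3-H3 of length 1.05 Å at the reactant end of the path, and the saddle point has N3-H3 measuring 1.17 Å at the saddle point. N10-H10 in the transition structure, 1.43 Å, is longer than N3-H3, 1.17 Å. Around H3 the saddle point shows a bond order of 0.57 for N3-H3 at the saddle point beside a bond order of 0.31 for H3-O7. On the oxygen side, the product has H3-O7 at 1.00 Å in the path's last minimum, and the saddle point has H3-O7 of length 1.34 Å at the saddle. The forecast of 1.42 Å for H3-O7 is 0.08 Å longer than the calculated value. The potential approximates ωB97M-V with def2-TZVPD. A shift fitted to DFT on similar steps lowered the energy of the saddle point by three tenths of a kcal/mol. Zero-point energy is missing from the electronic energies, and a hydrogen moves in this step. Not drawn is a hydrogen bond at all three points, from a hydroxyl hydrogen of the substrate to O9.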